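Trust only what is drawn: `C/[C:2](=[CH:7]/[C:5](C(F)(F)F)=[O:6])[O:1][C:8](=O)c1cccc(C#N)c1>>C[C:2](/[CH:7]=[C:5](/C(F)(F)F)[O:6][C:8](=O)c1cccc(C#N)c1)=[O:1]`. In the reactant, C2 carries a methyl group, and it is bonded to O1 and double-bonded to C7. O1 is joined to C8, a carbonyl carbon attached to a benzene ring that bears a cyano group. C7 carries one hydrogen and is joined to C5. C5 carries a trifluoromethyl group and is double-bonded to the carbonyl oxygen O6. On the right of the arrow, O1 is a carbonyl oxygen on C2, and O6 is the oxygen joined to C8. The bond O6-C8 forms and the bond O1-C8 breaks. C5-C7 rises to a double bond, and C7-C2 and C5-O6 drop to single bonds.

The step drawn here, read from left to right, is a 1,5-shift of an acyl group between the two oxygens of an enol ester of a 1,3-dicarbonyl compound.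

What would one expect from these groups? The forecaster reasoned that the cyano group would make C8 more electrophilic. It reasoned that the trifluoromethyl group would make O6 a weaker nucleophile. It expected a path in one stage through a single transition state, with C8 bridging both oxygens. It expected O6-C8 to change before O1-C8, since the attack of O6 on C8 should lead the way. It expected a central transition state, since both carbon-oxygen distances should be partial at the saddle. It reasoned that the weaker oxygen would partly offset the activated carbon, and it concluded that the barrier should reflect that balance.

Now the calculation, and first its terms. Barriers are counted from the minimum at the reactant end of the path; unless something else is named they are given in electronic energy, in the gas phase, at B3LYP-D3(BJ)/def2-SVP. Charges are IAO charges and bond orders are Wiberg bond orders in the IAO basis.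

Near the reactant end, how far is O6 from C8, and what is O1-C8 still worth? 2% into the stretch of the path in which the bonds change, the electronic energy at B3LYP-D3(BJ)/def2-SVP in the gas phase stands at 3.8 kcal/mol above the minimum at the reactant end of the path; O6-C8 is 2.34 Å long (bond order 0.06), O1-C8 is 1.41 Å long (0.90).

How high is the pass at C8? The calculation gives a 15.7 kcal/mol barrier in electronic energy above the minimum at the reactant end of the path at B3LYP-D3(BJ)/def2-SVP in the gas phase, beside a 17.5 kcal/mol barrier in electronic energy above the minimum at the reactant end of the path at ωB97M-V/def2-TZVP//B3LYP-D3(BJ)/def2-SVP in the gas phase. The blind forecast of 28.0 kcal/mol for the barrier in electronic energy above the minimum at the reactant end of the path at B3LYP-D3(BJ)/def2-SVP in the gas phase was 12.3 kcal/mol too high.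

Where does the transition state lie? The transition state lies at 52% of the stretch of the path in which the bonds change. The blind forecast that the transition state would be central holds: judged by how far the bond changes have come, the transition state is central.

Do O6-C8 and O1-C8 change together, or one after the other? O6-C8 is half changed at 53% of the stretch of the path in which the bonds change; O1-C8 is half changed at 49% of that stretch. The blind forecast that O6-C8 would change before O1-C8 along the path stays open: the calculation does not settle it.

And how many stages does the path have? The forecast that the path would run in one stage holds: the path has a single stage.

Past the pass, what has become of O6-C8 and O1-C8? 75% into the stretch of the path in which the bonds change, the electronic energy at B3LYP-D3(BJ)/def2-SVP in the gas phase stands at 9.4 kcal/mol above the minimum at the reactant end of the path; O6-C8 is 1.48 Å long (bond order 0.80), O1-C8 is 2.10 Å long (0.15). The point at 75% of that stretch is not the path's end: its energy stands 9.1 kcal/mol above the minimum at the product end of the path. The step has a 0.3 kcal/mol reaction energy in electronic energy between the minima at the two ends of the path at B3LYP-D3(BJ)/def2-SVP in the gas phase.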